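In `CC(=O)N(C)[C:9](=[CH2:7])[CH2:5][O:1][C:3]#[N:8]>>CC(=O)N(C)[C:9]([CH2:7][N:8]=[C:3]=[O:1])=[CH2:5]`, the bond to make is N8-C7 and the bond to break is O1-C5: the nitrogen N8 of the cyano group forms a new bond to the methylene end C7 of the alkene, and the oxygen O1 leaves the methylene carbon C5 that carries it in the starting material. That starting material is a cyanate, with C5 joined to O1, O1 joined to C3, and C3 triple-bonded to N8. Next to C5 stands C9, the middle carbon of the allyl unit, double-bonded to C7. C9 carries an amide nitrogen, and that nitrogen bears a methyl group and an acetyl group. C5 and C7 carry only hydrogens besides these links. At the transition state the reacting atoms form a ring of six atoms. In the same step C5-C9 rises to a double bond and C9-C7 drops to a single bond, while C3-O1 rises to a double bond and N8-C3 goes from triple to double. The product is an isocyanate: C7 now bears N8, and C5 is a terminal methylene on C9.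

A card (the numbers of one class's reactions, counted together) of this reaction's class rests on 34 reactions that we have computed ourselves; each is, as drawn, a [3,3]-sigmatropic rearrangement of an allylic cyanate or thiocyanate to an isocyanate or isothiocyanate; they all start from an allyl cyanate. From one of the card's reactions to the next the group on the middle allyl carbon of the cyanate changes; nothing else that is drawn differs among them. At ωB97M-V/def2-TZVP//B3LYP-D3(BJ)/def2-SVP in the gas phase, all energies are electronic; a barrier counts from the minimum at the reactant end of the path. From 18.8 kcal/mol to 23.4 kcal/mol run the middle eight tenths of the card's barriers; the median of all is 20.0 kcal/mol. Tried on its own members, each left out in turn, the median of the others misses the calculated barrier by 1.3 kcal/mol on the mean; 79% of these estimates lie within two kcal/mol. For this reaction, left out of the count, the card says 20.0 kcal/mol. 21.2 kcal/mol is the barrier from this reaction's own calculation. Of the card's barriers eight in ten fill a range, and this one lies inside it. The estimate is 1.2 kcal/mol too low; this miss is about as large as the card's mean error, 1.3 kcal/mol. At the saddle point, N8-C7 spans 2.33 Å to 2.44 Å over the card's middle eight tenths, is estimated at 2.41 Å and calculated at 2.40 Å; O1-C5 spans 1.97 Å to 2.07 Å over the card's middle eight tenths, is estimated at 2.02 Å and calculated at 2.08 Å.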